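Which bonds have to be made and broken in `C[C:4]#[N+:9][N-:6][C:7](c1ccccc1Cl)=[CH2:1]>>C[C:4]1=[N:9][N:6]=[C:7](c2ccccc2Cl)[CH2:1]1`, and what can be said of its barrier?

As drawn, from left to right, this step is a 1,5-electrocyclisation of an N-vinyl nitrile imine.

One new bond has to be made: C4-C1, joining the two carbons at the ends of the open chain. Nothing has to come apart completely, since every pair of atoms linked in the reactant is still linked in the product. The rest of the change lies in the bond orders. C4-N9 is drawn as a triple bond on the left of the arrow and as a double bond on the right. N6-C7 rises to a double bond. C7-C1 drops to a single bond. N6-N9 is drawn as a single bond on both sides of the arrow.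

Now read the reactant along its chain. C1 is a terminal methylene carbon with two hydrogens, doubly bonded to C7. C7 carries a phenyl ring with a chlorine on the ring carbon next to the point of attachment, and it is singly bonded to N6. N6 bears a formal negative charge and its neighbour N9 a formal positive charge, so the molecule is neutral overall. N9 is triply bonded to C4, and the other substituent on C4 is a methyl group. The five chain atoms therefore run C1, C7, N6, N9, C4.

The new ring in the product is five-membered, made of three carbons and two adjacent nitrogens, and it carries no formal charge. C1 is its methylene carbon, still with two hydrogens, while C4 keeps the methyl group and C7 the chlorophenyl ring.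

Gas phase, electronic energies, barriers from the reactant at its lowest located minimum; the geometries come from B3LYP-D3(BJ)/def2-SVP.

From B3LYP/def2-SVP to B3LYP-D3(BJ)/def2-SVP this step's barrier goes from 17.5 kcal/mol to 16.2 kcal/mol: by -1.3 kcal/mol.

In its class, 52 steps computed alike, the same change comes to -1.8 kcal/mol in the median and to between -2.0 kcal/mol and -1.2 kcal/mol in eight of ten: this step lies inside that span.

What to allow for on a next step of this class computed alike: 0.6 kcal/mol around the barrier at B3LYP/def2-SVP with the class's median added, as in eight of ten or more of these steps.

For this step the sum is 15.7 kcal/mol and the barrier at B3LYP-D3(BJ)/def2-SVP 16.2 kcal/mol: 0.5 kcal/mol apart, within the allowance; without the median added the miss is 1.3 kcal/mol; this step is one of the 52 steps counted.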